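`COC[C:5]1=[CH:8][C:9](=O)[C@H:7]1[Si](C)(C)C>>COC/[C:5]([CH:8]=[C:9]=O)=[CH:7]/[Si](C)(C)C`

`C[Si](C)(C)[C@@H:7]1[C:9](=O)[CH:8]=[C:5]1c1ccccn1>>C[Si](C)(C)/[CH:7]=[C:5](/c1ccccn1)[CH:8]=[C:9]=O`

One class holds both reactions shown: taken from left to right as drawn, either one is an electrocyclic ring opening of a cyclobutenone to a vinylketene.

The single change between the two structures is the group on C5: the methoxymethyl member carries a methoxymethyl group there, the 2-pyridyl member a 2-pyridyl group. The left-hand side of each reaction is a four-membered ring bearing a ketone and a trimethylsilyl group, with one carbon-carbon double bond in the ring. Going round that ring, C5 is double-bonded to C8, C8 is joined to the carbonyl carbon C9, C9 to C7, and C7, which holds the silicon and one hydrogen, back to C5. The right-hand side of each is an open chain: C7 is double-bonded to C5, and C5 is joined to C8, which is double-bonded to C9, the carbon of a ketene. For both members the bond changes are the same. C9-C7 breaks, and the ring is open. No bond forms between atoms that were unconnected. C8-C5 drops to a single bond, while C5-C7 and C9-C8 each rise to a double bond. The varied group sits directly on C5, an atom whose bonds to C7 and C8 both change, on the left-hand side as a ring substituent and on the right-hand side on the carbon linking C7 and C8. The methoxymethyl group is attached through its methylene carbon, which bears the oxygen. The 2-pyridyl group is attached through the ring carbon next to the ring nitrogen.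

Reaction energies are ranked with their signs, the more negative being the lower, and not ranked at 1.0 kcal/mol or less apart; the four reaction energies are electronic energies, computed at B3LYP-D3(BJ)/def2-SVP; either member's reaction energy is a difference between the reactant and the product, each at its lowest located minimum: right-hand side less left-hand side; structures are not part of the comparison: reactants and products are the gas-phase ones in both media.

The reaction energies in the gas phase are -3.9 kcal/mol (the methoxymethyl member) and 1.1 kcal/mol (the 2-pyridyl member), so that the methoxymethyl member lies 5.0 kcal/mol lower.

In a conductor-like polarizable continuum model of toluene the methoxymethyl member shows a reaction energy of -3.0 kcal/mol, the 2-pyridyl member one of 2.5 kcal/mol; the methoxymethyl member's reaction energy is the lower of the two, by 5.5 kcal/mol.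

The difference, the 2-pyridyl member's reaction energy less the methoxymethyl member's, is itself a reaction energy: that of a formal exchange, the 2-pyridyl member's reaction run forwards and the methoxymethyl member's run backwards.

From the gas phase to the conductor-like model of toluene, +0.9 kcal/mol is the shift of the methoxymethyl member's reaction energy and +1.4 kcal/mol that of the 2-pyridyl member's; the difference reads +5.0 kcal/mol in the gas phase and +5.5 kcal/mol in the conductor-like model of toluene and so changes by 0.5 kcal/mol.

In this class, where 275 pairs of 256 reactions are counted, 0.3 kcal/mol is the median size of a difference's change, 1.0 kcal/mol that of a reaction energy's shift; in eight pairs out of ten the change is 0.5 kcal/mol or less; of 198 pairs with a lower member in the gas phase, that member is still the lower in the conductor-like model of toluene in 188, the other one in none, and the call is too close in 10; that count includes this pair.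

If a further pair from the class is to be judged, the difference in the gas phase is kept as the estimate in the conductor-like model of toluene, with 0.5 kcal/mol either way covering eight cases out of ten; the lower member stays the lower in 188 of 198 pairs that can be ranked; the 0.3 kcal/mol of a difference compares with 1.0 kcal/mol for a reaction energy on its own: at least double; the 0.5 kcal/mol reflects how the differences scatter, not how accurate the continuum model is.

This pair's own difference changes by 0.5 kcal/mol between the two settings, within the rule's 0.5 kcal/mol; the ranking is the same both times: the methoxymethyl member lies lower in the gas phase and in the conductor-like model of toluene.

How often such an estimate holds was counted on some computed cases of the class; for further cases it may hold less often.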